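The nitrile oxide `CC(C)[C:3]#[N+:2][O-:9]` carries an isopropyl group on its carbon end, C3. N2 stands in the middle with the formal positive charge, and O9 at the other end holds the formal negative charge and carries no group. Its partner is the alkyne `CC[C:4]#[C:1]C`, with a triple bond between C1 and C4, a methyl group on C1 and an ethyl group on C4. Each end of the triple bond thus bears one alkyl group.

Either end of the nitrile oxide can meet either end of the triple bond, and this gives a fork with two orientations. Path 1 is drawn as `CC(C)[C:3]#[N+:2][O-:9].CC[C:4]#[C:1]C>>CC[c:4]1[o:9][n:2][c:3](C(C)C)[c:1]1C`. There C3-C1 and O9-C4 form, the isopropyl group comes to stand beside the methyl group, and the ethyl group lands on the ring carbon bonded to oxygen. Path 2 is drawn as `CC(C)[C:3]#[N+:2][O-:9].CC[C:4]#[C:1]C>>CC[c:4]1[c:3](C(C)C)[n:2][o:9][c:1]1C`. There C3-C4 and O9-C1 form, the isopropyl group comes to stand beside the ethyl group, and the methyl group lands on the ring carbon bonded to oxygen. Both products are isoxazoles, five-membered rings built from C3, N2, O9, C1 and C4.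

From these structures one would expect the two alkyne carbons to be almost alike in electronic terms, each bearing an alkyl group of nearly the same donating strength. The forecaster reasoned that any difference would have to come from the contact between the isopropyl group on C3 and the alkyl group on the alkyne carbon joined to it. The forecaster judged that ethyl would occupy only marginally more room than methyl, since its extra carbon could rotate away. The forecaster expected that the two barriers would be effectively the same.

Here the level is ωB97M-V/def2-TZVP//B3LYP-D3(BJ)/def2-SVP in the gas phase, energies are told in electronic energy and a barrier is measured from the separated molecules, save where something else is named. On the two barriers: the blind forecast that the two barriers would come out about the same holds: the barrier in electronic energy above the separated molecules at ωB97M-V/def2-TZVP//B3LYP-D3(BJ)/def2-SVP in the gas phase on path 2, 16.4 kcal/mol, and that on path 1, 16.9 kcal/mol, are about the same. Expressed as a gap, the barrier in electronic energy above the separated molecules at ωB97M-V/def2-TZVP//B3LYP-D3(BJ)/def2-SVP in the gas phase of path 1 and that of path 2 lie 0.5 kcal/mol apart, which counts as about the same. Path 2 and path 1 lie too close to name a winner.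

By bond order is meant the Wiberg bond order in the IAO basis, by charge the IAO charge, at B3LYP-D3(BJ)/def2-SVP. Turning to the saddle points themselves, the transition state is early in both paths. As for the balance between the new bonds, C3-C1 and O9-C4 are about equally far along at the transition state of path 1. Across the fork, the two paths are about the same in the mean share of their change in bond order that the two forming bonds have made, the charge on C3, the charge on O9 and the synchronicity, all at the transition state.

The paths differ in which alkyne carbon meets which end of the nitrile oxide. On path 1, C1, the carbon that meets C3, has a charge of -0.10 e on C1 at the transition state of path 1, and C4, the carbon that meets O9, has a charge of -0.01 e on C4. On path 2 the two carbons trade partners: C4, now meeting C3, has a charge of -0.10 e on C4 at the transition state of path 2, and C1, now meeting O9, has a charge of -0.01 e on C1.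

For the two isoxazoles themselves, the reaction energy in electronic energy between the separate, relaxed molecules of the two sides at ωB97M-V/def2-TZVP//B3LYP-D3(BJ)/def2-SVP in the gas phase on path 2, -82.6 kcal/mol, and that on path 1, -82.6 kcal/mol, are about the same. A last comparison concerns the barriers once more: the barrier in electronic energy above the separated molecules at B3LYP-D3(BJ)/def2-SVP in the gas phase on path 2, 12.1 kcal/mol, and that on path 1, 12.6 kcal/mol, are about the same.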